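`C[C@:7]1(c2c(F)c(F)c(F)c(F)c2F)[CH2:9][C:2](=O)[O:4]1`

The bonds that have to be made and broken here all run between the labelled atoms C7, C9, C2 and O4 of this reaction: `C[C@:7]1(c2c(F)c(F)c(F)c(F)c2F)[CH2:9][C:2](=O)[O:4]1>>C[C:7](c1c(F)c(F)c(F)c(F)c1F)=[O:4].O=[C:2]=[CH2:9]`. The step drawn here, read from left to right, is a [2+2] cycloreversion of a beta-lactone to a ketene and a carbonyl compound.

The reactant `C[C@:7]1(c2c(F)c(F)c(F)c(F)c2F)[CH2:9][C:2](=O)[O:4]1` holds a ring of four atoms, and beside it a separate benzene ring that carries five fluorine atoms. Going round the four-atom ring, O4 is joined to C7, C7 to C9, C9 to C2, and C2 back to O4. C7 bears no hydrogen: it carries a methyl group, the pentafluorophenyl ring, O4 and C9. These are four different groups, and C7 is the stereocentre drawn in the reactant. C9 is a methylene carbon with two hydrogens. C2 is the carbonyl carbon of the cyclic ester, with its own unlabelled oxygen outside the ring and O4 as the ester oxygen inside it.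

Two bonds break, on opposite edges of the ring: C9-C7 and O4-C2. The other two ring bonds stay in place, and each rises to a double bond: C9-C2 and C7-O4. No bond forms between atoms that were apart. The methyl group and the carbon-fluorine bonds are drawn unchanged on both sides.

The ring is gone, and two molecules stand in its place. In the ketene `[CH2:9]=[C:2]=O`, C2 now bears only C9 and its own oxygen, each by a double bond. In the ketone `C[C:7](=[O:4])c1c(F)c(F)c(F)c(F)c1F`, O4 is the carbonyl oxygen on C7, and C7 is a stereocentre no longer.

The geometries come from B3LYP-D3(BJ)/def2-SVP; the barriers, electronic energies in the gas phase, count from the reactant at its lowest located minimum. -1.1 kcal/mol: by so much this step's barrier moves from B3LYP/def2-SVP, 50.5 kcal/mol, to B3LYP-D3(BJ)/def2-SVP, 49.4 kcal/mol. The class's own record, 161 steps computed alike: a median move of -0.6 kcal/mol, eight of ten from -1.1 kcal/mol to 0.0 kcal/mol: this step lies at the lower edge of that span. For a next step of this class computed alike: add the class's median to the barrier at B3LYP/def2-SVP and allow for 0.6 kcal/mol: so near the sum came to the barrier at B3LYP-D3(BJ)/def2-SVP in eight of ten or more of these steps. For this step too the sum came within the allowance: 49.9 kcal/mol, 0.5 kcal/mol from its barrier at B3LYP-D3(BJ)/def2-SVP.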